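In `CCC[C:4]#[C:7][CH2:1][O:2][CH:9]=[CH2:8]>>CCC[C:4]([CH2:8][CH:9]=[O:2])=[C:7]=[CH2:1]`, C8-C4 has to form and O2-C1 has to break. The step drawn here, read from left to right, is a propargyl Claisen-type [3,3]-sigmatropic rearrangement to an allene. The reactant is an ether: O2 joins a vinyl group, made up of C9 and its terminal methylene C8, to the methylene C1, and C1 is bonded to C7 of an internal alkyne whose other carbon, C4, bears a propyl chain. The product is an aldehyde carrying an allene: C8 is a methylene between the formyl carbon C9 and C4, while C4, C7 and C1 make up the allene, with C1 as its terminal methylene. Comparing the two drawings, C9-O2 rises to a double bond and C8-C9 drops to a single bond. C1-C7 rises to a double bond, and C7-C4, triple in the reactant, is double in the product. The comparison is of electronic energies in the gas phase; a reaction energy is the difference between the reactant and the product, each at its lowest located minimum; the geometries come from B3LYP-D3(BJ)/def2-SVP and stay the same at both levels. The reaction energy of this step is -16.2 kcal/mol at M06-2X/def2-TZVP, -19.3 kcal/mol at ωB97M-V/def2-TZVP, a shift of -3.1 kcal/mol. Within the class, over 197 counted steps, shifts run from -3.8 kcal/mol to -2.7 kcal/mol in eight cases of ten, with a median of -3.1 kcal/mol; this step, one of those counted, lies inside that span. For a further step in this class, take 3.1 kcal/mol off the value at M06-2X/def2-TZVP, and the result estimates its reaction energy at ωB97M-V/def2-TZVP, give or take 0.7 kcal/mol (how far the span above reaches from its median); the margin is on the shift between the two levels alone, not on how accurate either level is. Worked on this step, -16.2 kcal/mol less 3.1 kcal/mol makes -19.3 kcal/mol: the value at ωB97M-V/def2-TZVP, to the tenth.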